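Two bonds have to be made in `CC(C)/[C:2](C)=[S+:8]/[O-:3].N#C[C:6]#[C:4]C#N>>CC(C)[C@@:2]1(C)[S:8][O:3][C:4](C#N)=[C:6]1C#N`: C2-C6 and O3-C4. Nothing is broken outright, yet C2-S8 drops to a single bond and C6-C4 drops to a double bond. The sulfine has C2 carrying a methyl group and an isopropyl group and doubly bonded to S8. S8 bears a formal positive charge and is singly bonded to O3, which bears a formal negative charge. The chain C2, S8, O3 therefore offers two termini, carbon at one end and oxygen at the other, with sulfur in the middle. The other partner is dicyanoacetylene: C6 and C4 are joined by a triple bond, and each carries one cyano group. The alkyne is symmetric as drawn, so the labels C4 and C6 simply say which alkyne carbon ends up on which terminus. Each terminus of the chain takes one alkyne carbon: C2 bonds to C6, and O3 bonds to C4. S8 keeps the same two neighbours, C2 and O3. Joining both ends closes a ring of five atoms in the product, running from C2 through S8, O3, C4 and C6 and back to C2. In that ring S8 and O3 carry no formal charge. C4 and C6 remain linked by a double bond, each still bearing its cyano group, and the triple bonds of the cyano groups stand unchanged as drawn. C2 now has four different substituents, namely the methyl group, the isopropyl group, S8 and C6, and the product is drawn with one configuration at this stereocentre. At the saddle point the reacting atoms C2, S8, O3, C4 and C6 form a ring of five atoms.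

No structure was relaxed in a solvent: each number there rests on single points at the gas-phase geometries and is set against the gas phase; energies are electronic, at B3LYP-D3(BJ)/def2-SVP, the barrier counted from the complex of the two partners; 0.5 kcal/mol or less counts as about the same. The calculation finds for this step a barrier of 16.4 kcal/mol in the gas phase. In the conductor-like model acetonitrile lowers the barrier by 1.4 kcal/mol and toluene lowers it by 0.8 kcal/mol. In SMD acetonitrile lowers the barrier by 1.8 kcal/mol and toluene lowers it by 0.8 kcal/mol. The conductor-like model and SMD lie within 0.5 kcal/mol of each other in the barrier, for each solvent. By charge is meant the IAO charge. The labelled atoms are C2, S8 and O3 of the sulfine and C4 and C6 of the alkyne; at them C2-C6 and O3-C4 form, C2-S8 drops to a single bond, C6-C4 drops to a double bond, and S8-O3 is drawn single on both sides. The labelled atoms bear 0.33 e less charge, whatever its sign, at the transition state than at the reactant end of the path. Take 100 steps computed alike whose labelled atoms bear over 0.10 e less charge, signs aside, at the transition state: acetonitrile in the conductor-like model lowers the barrier in 31 of them, leaves it about the same in 36 and raises it in 33; this step is among the 31 with the lower barrier; in SMD acetonitrile lowers this step's barrier.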